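Look at the two molecules before anything else. The first is `Cl[C:9](=[CH2:3])[CH:7]=[O:1]`: a chain of four reacting atoms, O1, C7, C9 and C3, with a chlorine on C9 and a methylene end at C3. The second is `C1CO[CH:8]=[CH:2]C1`, a six-membered ring holding one oxygen, and that oxygen sits directly on C8, while C2 carries only ring carbon as its other neighbour. Each end of the chain must find one end of the C8-C2 double bond.

Which ways can they meet? There are two ways of joining. In paths 3 and 4 the bonds C3-C8 and O1-C2 form, and the product of path 4 is `Cl[C:9]1=[CH:7][O:1][C@H:2]2CCCO[C@H:8]2[CH2:3]1`. In paths 1 and 2 the bonds C3-C2 and O1-C8 form, giving `Cl[C:9]1=[CH:7][O:1][C@@H:8]2OCCC[C@@H:2]2[CH2:3]1`, where C8 ends up bonded to two oxygens. In every path the reacting atoms form a ring of six atoms at the transition state. Each way of joining comes in two shapes: paths 1 and 3 are endo, paths 2 and 4 are exo.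

What would you say from the structures alone? The forecaster reasoned that the carbonyl group and the chlorine leave the four-atom chain short of electrons, with C3 as its electrophilic end. It reasoned that the ring oxygen pushes density onto C2, and that C8 would be the positively polarised end. Pairing C3 with C2 and O1 with C8 should therefore be the matched arrangement, and the forecaster expected that paths 1 and 2 would have barriers below those of paths 3 and 4. Within each pair the forecaster thought that the endo shape would gain from a favourable contact between the ether ring and the chain, and it thought that the exo shape would go without that contact. Regiochemistry was thought to be the greater of the two effects.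

Now to energies, and one convention comes with them: barriers are counted from the separated molecules; unless something else is named they are given in electronic energy, in the gas phase, at ωB97M-V/def2-TZVP//B3LYP-D3(BJ)/def2-SVP. On the ranking of the four barriers, the blind forecast that the barriers would rise in the order path 1, path 2, path 3 and path 4 holds as far as the calculation tells them apart: in rising order of the barrier in electronic energy above the separated molecules at ωB97M-V/def2-TZVP//B3LYP-D3(BJ)/def2-SVP in the gas phase: path 2, 21.0 kcal/mol, and path 1, 21.1 kcal/mol, about the same; path 4, 27.5 kcal/mol, and path 3, 28.4 kcal/mol, about the same.

How do the paths sharing the C3-C2 connection stand to each other? In the calculation, the barrier in electronic energy above the separated molecules at ωB97M-V/def2-TZVP//B3LYP-D3(BJ)/def2-SVP in the gas phase of path 1 and that of path 2 lie 0.1 kcal/mol apart, which counts as about the same. For that pair, path 2 and path 1 lie too close to name a winner. Across the two ways of joining, the barrier in electronic energy above the separated molecules at ωB97M-V/def2-TZVP//B3LYP-D3(BJ)/def2-SVP in the gas phase of path 2 lies 6.5 kcal/mol below that of path 4, and the barrier in electronic energy above the separated molecules at ωB97M-V/def2-TZVP//B3LYP-D3(BJ)/def2-SVP in the gas phase of path 2 lies 7.4 kcal/mol below that of path 3.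

What sets the transition states apart? You need a second convention here: charges are IAO charges and bond orders are Wiberg bond orders in the IAO basis, at B3LYP-D3(BJ)/def2-SVP. Take path 4 to begin with: C3-C8 stands at 54% of its change in bond order at the transition state of path 4, and O1-C2 stands at 29% of its change in bond order. On the whole, the transition state of path 4 is central. Turn to path 2, the other exo case: C3-C2 stands at 53% of its change in bond order at the transition state of path 2, and O1-C8 stands at 18% of its change in bond order. Here the transition state of path 2 is early. Path 3 is the endo partner of path 4: C3-C8 stands at 53% of its change in bond order at the transition state of path 3, and O1-C2 stands at 28% of its change in bond order. Path 1 completes the set: C3-C2 stands at 55% of its change in bond order at the transition state of path 1, and O1-C8 stands at 17% of its change in bond order.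

Where does the charge sit on the two carbons of the ether ring? The saddle point of path 4 carries 0.06 e on C8 at the transition state of path 4 and -0.06 e on C2. That of path 2 carries -0.20 e on C2 at the transition state of path 2 and 0.16 e on C8.

And the carbonyl oxygen? The four paths line up in rising order of the charge on O1 at the transition state: path 1, -0.48 e, and path 2, -0.47 e, about the same; path 3, -0.44 e, and path 4, -0.44 e, about the same.

Does the charge on O1 go along with the barrier?

Among the four paths, in every pair that differs in both, the lower barrier in electronic energy above the separated molecules at ωB97M-V/def2-TZVP//B3LYP-D3(BJ)/def2-SVP in the gas phase goes with the more negative charge on O1 at the transition state.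

Now the reaction energies.

Among the four paths, in every pair that differs in both, the lower barrier in electronic energy above the separated molecules at ωB97M-V/def2-TZVP//B3LYP-D3(BJ)/def2-SVP in the gas phase goes with the lower reaction energy between the separate, relaxed molecules of the two sides.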